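`C=CC[N+:1](=[CH2:9])[O-:7].C[C:6](C=O)=[CH2:4]`

Bonds to make: C9-C6 and O7-C4, in `C=CC[N+:1](=[CH2:9])[O-:7].C[C:6](C=O)=[CH2:4]>>C=CC[N:1]1[CH2:9][C@:6](C)(C=O)[CH2:4][O:7]1`. As drawn, from left to right, this step is a 1,3-dipolar cycloaddition of a nitrone to an alkene. No bond disappears outright in the drawing: C9-N1 drops to a single bond, and C6-C4 drops to a single bond.

Note to self, go through the partners one at a time. The nitrone is `C=CC[N+:1](=[CH2:9])[O-:7]`. N1 carries the formal positive charge and has three neighbours: C9, a methylene end joined to it by the double bond; O7, which carries the formal negative charge; and an allyl group. The carbon-carbon double bond of that allyl group is a bystander here, drawn the same on both sides of the arrow. C9 and O7 are the two ends of the three-atom unit, and these are the atoms that take up the new bonds.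

The alkene is `[CH2:4]=[C:6](C)C=O`. C4 is its bare methylene end. C6 is the substituted end and carries a methyl group and a formyl group. The formyl group is also drawn unchanged on both sides.

Watch the pairing as drawn: the carbon end of the nitrone, C9, goes to the substituted carbon C6, and the oxygen O7 goes to the methylene carbon C4. The opposite pairing is a different product, and it is not the one in this step.

The product `C=CC[N:1]1[CH2:9][C@:6](C)(C=O)[CH2:4][O:7]1` has a new five-membered ring, with N1 and O7 still bonded to each other in it. The formal charges are gone, N1 keeps its allyl group, and C6 is now a quaternary stereocentre bearing the methyl and formyl groups, drawn as one configuration.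

Barriers from the separated molecules, in electronic energy, in the gas phase, on geometries optimised at B3LYP-D3(BJ)/def2-SVP. 2.1 kcal/mol at B3LYP-D3(BJ)/def2-SVP, 8.4 kcal/mol at B3LYP-D3(BJ)/def2-TZVP: this step's barrier moves by +6.3 kcal/mol between the two. Among the 299 steps of its class computed alike the median move is +5.5 kcal/mol; between +4.3 kcal/mol and +6.6 kcal/mol lie eight of ten: this step lies inside that span. The barrier at B3LYP-D3(BJ)/def2-SVP with the class's median added came within 1.2 kcal/mol of the barrier at B3LYP-D3(BJ)/def2-TZVP in eight of ten or more of these steps: allow for as much on a next step of the class. This step's own sum, 7.6 kcal/mol, misses its barrier at B3LYP-D3(BJ)/def2-TZVP by 0.8 kcal/mol: within the allowance; without the median added the miss is 6.3 kcal/mol; this step is itself among the 299 steps counted.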